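A: Begin with the drawing: `[H]/[N:4]=[C:3]1\[CH2:8][C:10](=O)[O:6]1`, and beside it dihydrogen, `[H][H]`. The heterocycle is a four-membered ring. Its members are C3, O6, C10 and C8. C3 carries an imine nitrogen, N4, outside the ring, and C10 carries a carbonyl oxygen outside the ring. With labels the two molecules read `[H]/[N:4]=[C:3]1/[O:6][C:10](=O)[CH2:8]1` and `[H][H]`.

B: What does the opening step change?

A: It concerns the dihydrogen and one bond of the ring: in step 1 C10-Ha and O6-Hb form and Hb-Ha and C10-O6 break.

B: Which molecule does that give, and which atom bears which hydrogen in it?

A: It gives `[H]/N=C(/O)CC=O`, with labels `[H]/[N:4]=[C:3](/[OH:6])[CH2:8][CH:10]=O`. The ring has opened. C10 bears Ha and is an aldehyde carbon. O6 bears Hb and is a hydroxyl oxygen on C3. The skeleton reads N4, C3, C8, C10, and the imine double bond is drawn as in the reactant.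

B: Four atoms change partners. What shape do they make at the saddle point?

A: The reacting atoms form a ring of four atoms: C10, Ha, Hb and O6. The optimised structure has lengths of 1.66 Å for C10-Ha and 1.48 Å for O6-Hb and 0.89 Å for Hb-Ha and 2.06 Å for C10-O6 at the saddle point of step 1.

B: Lengths of unlike bonds are hard to set side by side. How far has each bond come by its bond order?

A: A word on terms: the bond orders are of Wiberg's kind, in the IAO basis and the charges are IAO charges, at B3LYP-D3(BJ)/def2-SVP on the data set's geometries. For the two forming bonds the calculation finds C10-Ha with a bond order of 0.25 at the saddle point of step 1 and O6-Hb with a bond order of 0.21. The two breaking bonds show Hb-Ha with a bond order of 0.54 and C10-O6 with a bond order of 0.28.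

B: How high does that saddle point stand?

A: A convention comes before any energy. All energies here are electronic energies, without zero-point or thermal corrections, at B3LYP-D3/TZVP in the gas phase; a barrier counts from the side before its step, each molecule optimised on its own. Energies: the RGD1 data set's own, at B3LYP-D3/TZVP; bond orders and charges: ours, at B3LYP-D3(BJ)/def2-SVP on its geometries; the set tied each saddle point to its reaction by a trained classifier and reports no path followed from any of them at a DFT level. The climb comes out as a barrier of 55.1 kcal/mol for step 1. Beside it stands a reaction energy of -24.3 kcal/mol for step 1.

B: On to the second step. Do the labels carry over?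

A: They do, with one proviso. Which of several like atoms carries a label into the next step is our convention, no finding; otherwise an atom keeps its label throughout.

B: Good. What is the reactant, and what changes?

A: The reactant is the open-chain hydroxy imine just drawn, `[H]/[N:4]=[C:3](/[OH:6])[CH2:8][CH:10]=O`. In step 2 C3-C10 and C8-N4 form and C8-C10 breaks.

B: Does the aldehyde carbon change its neighbour, then?

A: Yes. In the reactant C10 is bonded to C8; in the product it is bonded to C3. In the product C8 is bonded to N4 as well as to C3, and a ring has closed. The product is `O=C[C@]1(O)CN1`, with labels `O=[CH:10][C@@:3]1([OH:6])[NH:4][CH2:8]1`. It holds a three-membered ring. Its members are C3, N4 and C8.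

B: What else can be read off the two drawings of this step?

A: As drawn, C3-N4 drops to a single bond. C3 bears the hydroxyl group and the aldehyde group beside its two ring neighbours, and it is drawn as a stereocentre. C8 is a methylene carbon on both sides of this step, and N4 bears one hydrogen on both sides.

B: And the shape at this saddle point?

A: The reacting atoms form a ring of four atoms here too: C3, C10, C8 and N4. Its geometry shows lengths of 1.61 Å for C3-C10 and 2.05 Å for C8-N4 and 1.59 Å for C8-C10 at the saddle point of step 2.

B: What do the bond orders say of the three bonds, and of the imine bond?

A: The forming bonds come out as C3-C10 with a bond order of 0.74 and C8-N4 with a bond order of 0.46. Next to them stand C8-C10 with a bond order of 0.82 and C3-N4 with a bond order of 1.43.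

B: How high is the barrier here?

A: This step carries a barrier of 92.8 kcal/mol for step 2. Computed with it is a reaction energy of 26.9 kcal/mol for step 2. The reverse direction has a reverse barrier of 65.9 kcal/mol for step 2.

B: What has changed from the first drawing to the last?

A: Here is the tally. From the first structure to the last, by the labels: C10-Ha, O6-Hb, C3-C10 and C8-N4 are there at the end and were not at the start; Hb-Ha, C10-O6 and C8-C10 were there at the start and are not at the end.

B: Now the two steps laid end to end.

A: A caution comes with that. The data set computed each step by itself, as a separate entry. Laying them end to end is our doing: one entry's product is the next entry's reactant, and its energies in the two entries agree within 0.05 kcal/mol. Nothing in the numbers says that a molecule would take this road.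

B: Where does the middle side stand?

A: One finds the product of step 1 lying 24.3 kcal/mol below the starting molecules.

B: From that side there are two directions.

A: From the product of step 1 it is 79.4 kcal/mol back over step 1's saddle point and 92.8 kcal/mol on over step 2's: the way back is the lower one.

B: On the steps compared.

A: The largest barrier, 92.8 kcal/mol, is step 2's, and no rise to a later saddle point is larger: judged by electronic energy, step 2 is the slowest step of this chain.

B: On the last side.

A: The end of this chain lies 2.6 kcal/mol above the starting molecules.

B: On the top of this road.

A: No point of this chain lies higher than the saddle point of step 2, 68.5 kcal/mol above the starting molecules.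

B: And the arithmetic behind that height.

A: The saddle point of step 2 lies 68.5 kcal/mol above the starting molecules: the product of step 1 lies 24.3 kcal/mol below the starting molecules, and step 2's barrier of 92.8 kcal/mol comes on top of that.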